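`C=[CH:1][N:2](ON)[CH2:5][NH:9]C`

I start with the bonds. N9-C1 forms. C1-N2 breaks. N9-C5 breaks. C5-N2 rises to a double bond. That is the whole list, and I hold on to it.

Now the molecule, `C=[CH:1][N:2](ON)[CH2:5][NH:9]C`. N2 carries three things: the vinyl carbon C1, the methylene carbon C5, and an oxygen that bears an amino group. C5 links N2 to N9. N9 carries a methyl group and a hydrogen. So C1, N2, C5 and N9 lie in a chain, with C1 and N9 at its ends.

What comes out? N9 takes the vinyl group from N2 and lets go of C5. That gives `C=CNC`. The fragment left over keeps N2 and C5, now doubly bonded, with the oxygen still on N2: `C=NON`. One molecule becomes two.

How do the reacting atoms meet? N9 has to reach C1 while it is still tied to C5. At the saddle point the reacting atoms form a ring of four atoms: C1, N2, C5, N9. I commit to that shape and move on.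

The saddle point and the minima on both sides were optimised at B3LYP-D3(BJ)/def2-SVP. The other levels are single points on those structures. My questions are plain. How high is the barrier at the level of the geometries? What do the other levels give for it? What does the dispersion term do to it?

I need a convention for what comes next: energies are given in electronic energy at B3LYP-D3(BJ)/def2-SVP in the gas phase, unless something else is named, and a barrier is counted from the minimum at the reactant end of the path.

Barriers, one level after another: with the saddle point and the minima on both sides kept as optimised at B3LYP-D3(BJ)/def2-SVP, the barrier in electronic energy above the minimum at the reactant end of the path in the gas phase comes to 67.3 kcal/mol at B3LYP-D3(BJ)/def2-SVP, 67.4 kcal/mol at B3LYP/def2-SVP and 66.2 kcal/mol at M06-2X/def2-TZVP.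

Next the reaction energies, in the same order of levels. For the level of the geometries the calculation finds a 3.4 kcal/mol reaction energy in electronic energy between the minima at the two ends of the path at B3LYP-D3(BJ)/def2-SVP in the gas phase. With the dispersion term left out I get a 0.7 kcal/mol reaction energy in electronic energy between the minima at the two ends of the path at B3LYP/def2-SVP//B3LYP-D3(BJ)/def2-SVP in the gas phase. The third level yields a 4.5 kcal/mol reaction energy in electronic energy between the minima at the two ends of the path at M06-2X/def2-TZVP//B3LYP-D3(BJ)/def2-SVP in the gas phase.

Now the shifts of the barrier. As for the dispersion term, at B3LYP-D3(BJ)/def2-SVP, in electronic energy, the D3(BJ) dispersion term moves the barrier, counted from the minimum at the reactant end of the path, by 0.0 kcal/mol, which counts as about the same. As for the third level, in electronic energy in the gas phase, the change from B3LYP-D3(BJ)/def2-SVP to M06-2X/def2-TZVP//B3LYP-D3(BJ)/def2-SVP lowers the barrier, counted from the minimum at the reactant end of the path, by 1.1 kcal/mol.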